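`O=[N+]([O-])c1cccc(C[C:4]#[CH:5])c1.Cl[B:3](Cl)[Cl:2]`

The bonds to be made and broken run between the labelled atoms C4, C5, B3 and Cl2 of the reaction `O=[N+]([O-])c1cccc(C[C:4]#[CH:5])c1.Cl[B:3](Cl)[Cl:2]>>O=[N+]([O-])c1cccc(C/[C:4](=[CH:5]/[B:3](Cl)Cl)[Cl:2])c1`. The step drawn here, read from left to right, is a haloboration of an alkyne, boron and the halogen adding to one side over four centres. The alkyne partner is `[CH:5]#[C:4]Cc1cccc([N+](=O)[O-])c1`, a benzene ring that bears a nitro group and, in the meta position to it, a methylene group. The methylene carbon is bonded to C4, the inner carbon of the triple bond, and C5 is the terminal alkyne carbon, bearing one hydrogen atom. The nitro group holds the formal charges of this molecule, plus on nitrogen and minus on one oxygen; C4 and C5 carry none. The other partner, `Cl[B:3](Cl)[Cl:2]`, is boron trichloride: B3 has three bonds, all to chlorine, and no formal charge, and Cl2 is the one chlorine atom of the three that carries a label. The boron atom B3 bonds to the terminal carbon, and C5-B3 is the new bond there. The chlorine atom Cl2 ends on the inner carbon: C4-Cl2 forms and B3-Cl2 breaks in the same step. C5-C4 drops from a triple to a double bond. In the product `O=[N+]([O-])c1cccc(C/[C:4]([Cl:2])=[CH:5]/[B:3](Cl)Cl)c1`, C5 bears hydrogen and a dichloroboryl group, C4 bears Cl2 and the methylene carbon, and B3 and Cl2 stand cis across the new double bond. One level throughout, B3LYP-D3(BJ)/def2-SVP, geometries and harmonic frequencies included; 298.15 K, ideal gases at 1 atm each; in this class two molecules meet at the saddle point; each barrier is taken from the separated molecules. Three terms lead from the electronic barrier to the free energy of activation: zero-point energy, thermal enthalpy, and minus the temperature times the entropy, each as a change. This step shows 8.2 kcal/mol as electronic barrier and 20.9 kcal/mol in free energy, hence a correction of +12.7 kcal/mol. At the saddle point the two partners travel and tumble as one body; the free motion that is lost shows in the entropy term, +12.7 kcal/mol by itself. In the 87 steps counted for this class the median correction is +12.6 kcal/mol, four in five from +11.2 kcal/mol to +13.9 kcal/mol; this step's correction lies inside that range. Expect a further step's barrier in free energy to be its electronic barrier plus 12.6 kcal/mol, with a margin of 1.4 kcal/mol, as in at least four of five counted steps of the class. Checked on this step itself: 20.8 kcal/mol from the rule, 20.9 kcal/mol from the calculation, a distance of 0.1 kcal/mol, inside the margin.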